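At the transition state of this step, which of the two moving hydrogens sits nearer to its new oxygen?

The step as drawn: `c1cc(ccc1Cl)[C@@H]1C=C([C@]([NH+:3]2CCCC2)([O-:10])OC)NC2=C1C(=O)CC(C)(C2)C.c1ccc[nH:7][c:1]1=[O:8]>>C12CC(CC(C=2[C@H](c2ccc(cc2)Cl)C=C([C@@](OC)([OH:10])[N:3]2CCCC2)N1)=O)(C)C.[n:7]1cccc[c:1]1[OH:8]`

As drawn, the step is a proton relay via 2-pyridone that turns a zwitterionic tetrahedral adduct into the neutral one.

Reading the substrate: one carbon carries a methoxy group, O10, N3 and a carbon of the ring that holds the other nitrogen. O10 has the negative formal charge. N3, a ring nitrogen, has the positive one and holds H3. Both charged atoms sit on that same carbon. In the pyridone, N7 holds H7, and C1 carries O8 as a carbonyl oxygen. N7 and O8 are both bonded to C1.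

Now the products. O10 holds the former H7, O8 holds the former H3, and neither N3 nor N7 carries a hydrogen. The formal charges are gone. Two bonds form, O10-H7 and H3-O8. Two break, N3-H3 and N7-H7. O8-C1 becomes single.

Open questions: how do the four bonds to hydrogen compare at the saddle point, and what does that arrangement cost?

The breaking pair comes up next. The reactant has N3-H3 of length 1.04 Å at the reactant end and N7-H7 measuring 1.05 Å in the path's first minimum. For the saddle point, N7-H7 at the saddle point, 1.34 Å, is longer than N3-H3, 1.09 Å.

Then the forming pair. The product has O10-H7 at 0.99 Å in the path's last minimum and H3-O8 measuring 1.01 Å at the end of the path. Back at the transition state, H3-O8 at the transition state, 1.50 Å, is longer than O10-H7, 1.15 Å.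

Note for later: bond orders are Wiberg's, from GFN2-xTB. The forming pair has an O10-H7 bond order of 0.50 at the saddle and an H3-O8 bond order of 0.18. The breaking pair has an N3-H3 bond order of 0.71 and an N7-H7 bond order of 0.36. The carbon-oxygen bond of the pyridone shows an O8-C1 bond order of 1.39.

Now the energies. For these notes, values are gas-phase electronic energy, counted from the minimum at the start of the path, unless noted; in that minimum the molecules form a single complex. OrbMol v2 (a neural network potential) supplied both geometries and energies.

How high is the saddle point? The computation yields a 4.1 kcal/mol barrier. The barrier is that of one initial conformer.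

And where does the step stop? It comes out with a -0.6 kcal/mol reaction energy, between the minima at either end, with the products still together as one complex. The potential imitates ωB97M-V with def2-TZVPD. The energy of the saddle point was lowered by three tenths of a kcal/mol, a correction fitted to DFT on similar steps.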